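`CC(=O)[N-:6]/[N+:4](C)=[N:9]/C.COC(=O)O[CH:3]=[CH2:8]>>COC(=O)O[C@@H:3]1[N:6](C(C)=O)[N:4](C)[N:9](C)[CH2:8]1`

`C/[N:9]=[N+:4](\C)[N-:6]C(=O)C(F)(F)F.COC(=O)O[CH:3]=[CH2:8]>>COC(=O)O[C@@H:3]1[N:6](C(=O)C(F)(F)F)[N:4](C)[N:9](C)[CH2:8]1`

As drawn, from left to right, either reaction is a 1,3-dipolar cycloaddition of an azimine to an alkene.

The single change between the two structures lies in the acyl group on N6: the acetyl member carries an acetyl group there and the trifluoroacetyl member a trifluoroacetyl group, in which three fluorine atoms stand in the place of the three hydrogen atoms of the acetyl methyl group. Everything else in the drawings is common to the two reactions. The azimine is a chain of three nitrogen atoms, N9, N4 and N6. N9 and N4 each bear a methyl group and are joined by a double bond; N4 carries the formal positive charge and N6 the formal negative charge. The alkene partner in both reactions is methyl vinyl carbonate: C3 bears the methoxycarbonyloxy group through oxygen, and C8 is the methylene end of the double bond. Two bonds form, N9-C8 and N6-C3. N9-N4 drops to a single bond, and so does C8-C3. The varied group stands directly on N6, an atom that takes on a new bond, and is attached there through its carbonyl carbon. Each product is a neutral, saturated ring of five atoms, three nitrogen and two carbon, in the sequence C3, N6, N4, N9, C8. The ring keeps a methyl group on N4 and on N9, the acyl group on N6 and the methoxycarbonyloxy group on C3, which is a stereocentre as drawn.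

A barrier means, for both members, the height above the separated molecules; two barriers that lie 1.0 kcal/mol or less apart count as too close to call; all barriers here come from one level, B3LYP-D3(BJ)/def2-SVP, in the gas phase; the geometries come from B3LYP-D3(BJ)/def2-SVP for both kinds of energy, the harmonic frequencies from the same level; a free energy here means 298.15 K and an ideal gas at 1 atm for every molecule; from two separated molecules a barrier in free energy also counts the free motion that is lost when the two move as one at the saddle point, which the electronic energy leaves out. The members are compared by their exo transition states, and the endo ones are left out.

In electronic energy, the acetyl member has a barrier of 5.8 kcal/mol and the trifluoroacetyl member one of 4.0 kcal/mol: the two lie 1.8 kcal/mol apart, and the trifluoroacetyl member has the lower barrier.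

The acetyl member comes to a barrier of 22.1 kcal/mol in free energy, the trifluoroacetyl member to one of 19.5 kcal/mol; the trifluoroacetyl member's is the lower by 2.6 kcal/mol.

Going from electronic energy to free energy, the barrier of the acetyl member moves by +16.3 kcal/mol, that of the trifluoroacetyl member by +15.5 kcal/mol; with its sign, as the trifluoroacetyl member's barrier less the acetyl member's, the gap reads -1.8 kcal/mol and then -2.6 kcal/mol: a move of 0.8 kcal/mol.

With 192 pairs of 165 reactions of this class counted, a single barrier moves by a median of 15.6 kcal/mol, the gap of a pair by a median of 0.5 kcal/mol, signs left aside; eight of ten gaps stay within 0.9 kcal/mol; of the 120 pairs whose gap is called in electronic energy, the order in free energy is the same in 101, the reverse in none and too close to call in 19; this pair is one of those counted.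

For a further pair of this class, the gap in free energy is usually found within 0.9 kcal/mol of the gap in electronic energy; a barrier by itself moves by 15.6 kcal/mol in the median, at least twice as far as a gap (0.5 kcal/mol); the 0.9 kcal/mol comes from the spread of the gaps' moves and says nothing of the error of the harmonic treatment.

Here the gap moves by 0.8 kcal/mol, which is within the allowance of 0.9 kcal/mol; the trifluoroacetyl member has the lower barrier in electronic energy and in free energy alike: the order holds.

How often such an estimate holds was counted on some computed cases of the class; for further cases it may hold less often.

Outside that comparison, on the same geometries, the more reliable ωB97M-V/def2-TZVP gives electronic barriers of 13.3 kcal/mol for the acetyl member and 11.9 kcal/mol for the trifluoroacetyl member.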